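Let us start at the reactant end, with the two molecules still as drawn. On the left of the board stands the azide `N#CC[N:5]=[N+:6]=[N-:9]`, a chain of three nitrogen atoms, N5, N6 and N9, with a methylene group on N5 that carries a cyano group. On the right stands the alkyne `Br[C:1]#[CH:7]`, where C1 bears the bromine and C7 bears the hydrogen. The product is `N#CC[n:5]1[n:6][n:9][c:1](Br)[cH:7]1`, a ring of five atoms.

We read the changes off the drawings. N5-C7 forms, which joins the substituted end of the azide to the carbon with the hydrogen. N9-C1 forms, which joins the terminal nitrogen to the carbon with the bromine. N6 stays between N5 and N9, and C1 stays joined to C7, so the ring closes through these two new bonds and nothing is split off.

That leaves us with questions that the drawings cannot settle. Where do the atoms stand, and what is the energy, at the start of the stretch in which the bonds change? How high is the barrier? Where along that stretch does the transition state lie? Do the two new bonds change together or one after the other? And what do they look like close to the product end?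

Two conventions go on the board before any number. For the bonds, bond orders are Wiberg bond orders in the IAO basis. For the energies, what follows is electronic energy at B3LYP-D3(BJ)/def2-SVP in the gas phase wherever nothing else is named, with each barrier counted from the complex of the two partners.

Now we walk along the path and keep our eyes on the two gaps between the partners, nitrogen to carbon at each end of the azide. In the calculation, at 1% of the stretch of the path in which the bonds change the electronic energy at B3LYP-D3(BJ)/def2-SVP in the gas phase is 12.9 kcal/mol above the complex of the two partners, with N5-C7 at 2.45 Å (bond order 0.07), N9-C1 at 2.59 Å (0.06).

Next we look for the top of the profile. The computed path has a barrier in electronic energy above the complex of the two partners at B3LYP-D3(BJ)/def2-SVP in the gas phase that comes to 19.5 kcal/mol. On the same geometries, the second method yields a barrier in electronic energy above the complex of the two partners at ωB97M-V/def2-TZVP//B3LYP-D3(BJ)/def2-SVP in the gas phase that comes to 23.3 kcal/mol.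

We then ask where this top sits on the stretch, and the calculation finds that the transition state lies at 28% of the stretch of the path in which the bonds change.

The two ends of the alkyne carry different substituents, bromine on one carbon and hydrogen on the other, and the two ends of the azide differ as well. What does that do to the sequence of the two closures? As for the sequence, along the path N5-C7 and N9-C1 change together.

What remains is the product end, where we look once more at the same two contacts, now as edges of the ring. There, at 97% of the stretch of the path in which the bonds change the electronic energy at B3LYP-D3(BJ)/def2-SVP in the gas phase is 55.7 kcal/mol below the complex of the two partners, with N5-C7 at 1.46 Å (bond order 1.16), N9-C1 at 1.42 Å (1.24).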